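`c1ccc(CCC[S@H+:3][SiH2-:8])cc1`

On the sulfur S3 of the left-hand structure sits a chain of three methylene groups ending in a phenyl ring; on the silicon Si8 sit two hydrogens, and a further hydrogen, H3, sits on S3. The reaction as drawn is `c1ccc(CCC[S@H+:3][SiH2-:8])cc1>>c1ccc(CCC[S:3][SiH3:8])cc1`. As drawn, from left to right, this step is a shift of a hydrogen from sulfur to silicon in the Lewis adduct of a silylene with a single thiol molecule, the second half of the insertion into the S-H bond, computed in the gas phase.

The left-hand molecule, `[SiH2-:8][SH+:3]CCCc1ccccc1`, is drawn with two formal charges on neighbouring atoms: a plus on S3 and a minus on Si8. These cancel, and the molecule as a whole is neutral. S3 has three bonds in this drawing, and Si8 has three as well. H3 is the one hydrogen on S3. The right-hand molecule, `[SiH3:8][S:3]CCCc1ccccc1`, is drawn with no formal charge on any atom. In it S3 has two bonds and Si8 has four, and the silicon carries three hydrogens, the former H3 among them. Both sides hold the same atoms in a single molecule. Between the two drawings, one bond breaks and one new bond forms: S3-H3 breaks, and Si8-H3 forms. S3 and Si8 are directly bonded, which places the old partner and the new partner of H3 next to each other.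

The two reaction energies told here are taken between the reactant and the product, each at its lowest located minimum, as the product side's energy less the reactant side's; throughout this class one molecule becomes another; the geometries, the harmonic frequencies and the energies all come from one level, B3LYP-D3(BJ)/def2-SVP in the gas phase. The correction of this step is +0.8 kcal/mol: its reaction energy is -43.3 kcal/mol in electronic energy and -42.5 kcal/mol with zero-point energy. The correction is a change in zero-point energy, the energy that every vibration keeps even at absolute zero: no molecule is gained or lost here, so the correction reflects stiffer or softer vibrations, not more or fewer of them. Over 17,607 computed steps of every class in which one molecule becomes another (up to 26 non-hydrogen atoms), the correction has a median of 0.0 kcal/mol, and four in five lie between -0.9 kcal/mol and +1.9 kcal/mol; where no class is known, the rule by the count of molecules adds nothing to the electronic reaction energy; keep a margin of 1.9 kcal/mol. For the 141 steps counted in this class alone the correction has a median of +0.8 kcal/mol and spans +0.7 kcal/mol to +1.0 kcal/mol in four cases of five; the step told here stands inside that range. For a further step of the class: add 0.8 kcal/mol to its electronic reaction energy to obtain the one with zero-point energy; margin 0.2 kcal/mol, that range's farthest reach from its median, which covers at least four in five of the counted steps; neither margin says how accurate a reaction energy is at this level: each measures the spread of the correction. Worked on this step, the rule by the count of molecules keeps -43.3 kcal/mol; the calculation has -42.5 kcal/mol; the two lie 0.8 kcal/mol apart, inside the count's margin of 1.9 kcal/mol. With the class's median, -43.3 kcal/mol plus 0.8 kcal/mol, the estimate for this step, -42.5 kcal/mol, meets the computed value to the tenth; on this step the class's rule is the closer of the two.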